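`COC(=O)c1ccc([C@@:3]2(C)[CH:7]=[CH:4][O:5]2)cc1`

The ring of the starting molecule has four atoms: C3, C7, C4 and O5. C3 carries a methyl group and a benzene ring, and that benzene ring bears a methyl ester group at the position across from C3. C7 and C4 each carry one hydrogen and share the double bond of the ring, while O5 bridges C4 and C3. The step as drawn is `COC(=O)c1ccc([C@@:3]2(C)[CH:7]=[CH:4][O:5]2)cc1>>COC(=O)c1ccc(/[C:3](C)=[CH:7]\[CH:4]=[O:5])cc1`. As drawn, from left to right, this step is a four-electron ring opening of a 2H-oxete. Reading the two sides bond by bond, O5-C3 breaks and the ring is gone. O5-C4 rises to a double bond, so that C4 ends as the carbon of an aldehyde group. C7-C3 rises to a double bond, and C3 still carries the methyl group and the benzene ring. C4-C7 drops to a single bond. The ester group and the methyl group stand outside the four ring atoms, and neither changes its bonds in the drawing.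

The search for the saddle point of this step, and for the minima on both sides, was carried out at B3LYP-D3(BJ)/def2-SVP in the gas phase; each other level named below is a single point on those structures. How high is the barrier on those structures? Which way does each change of level shift it, and by how much? Barriers are counted from the reactant at its lowest located minimum; unless something else is named they are given in electronic energy, in the gas phase, at B3LYP-D3(BJ)/def2-SVP.

The shifts come before the barriers, one level at a time. Two levels from the same family of functionals open the series, one basis set after the other. Going from B3LYP-D3(BJ)/def2-SVP to B3LYP/6-31G(d)//B3LYP-D3(BJ)/def2-SVP, in electronic energy in the gas phase, moves the barrier, counted from the reactant at its lowest located minimum, by 0.2 kcal/mol, which counts as about the same. Next, going from B3LYP-D3(BJ)/def2-SVP to B3LYP-D3(BJ)/def2-TZVP//B3LYP-D3(BJ)/def2-SVP, in electronic energy in the gas phase, lowers the barrier, counted from the reactant at its lowest located minimum, by 2.5 kcal/mol. Two levels from a second family of functionals remain. With the first of them, going from B3LYP-D3(BJ)/def2-SVP to ωB97M-V/def2-TZVP//B3LYP-D3(BJ)/def2-SVP, in electronic energy in the gas phase, raises the barrier, counted from the reactant at its lowest located minimum, by 4.7 kcal/mol. With the second, going from B3LYP-D3(BJ)/def2-SVP to ωB97X-D/def2-SVP//B3LYP-D3(BJ)/def2-SVP, in electronic energy in the gas phase, raises the barrier, counted from the reactant at its lowest located minimum, by 6.4 kcal/mol.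

Now the barriers themselves, starting from the geometry's own level. The step has a 21.9 kcal/mol barrier in electronic energy above the reactant at its lowest located minimum at B3LYP-D3(BJ)/def2-SVP in the gas phase. In the order of the shifts, the same saddle point carries a 21.7 kcal/mol barrier in electronic energy above the reactant at its lowest located minimum at B3LYP/6-31G(d)//B3LYP-D3(BJ)/def2-SVP in the gas phase. Then comes a 19.5 kcal/mol barrier in electronic energy above the reactant at its lowest located minimum at B3LYP-D3(BJ)/def2-TZVP//B3LYP-D3(BJ)/def2-SVP in the gas phase. Next stands a 26.6 kcal/mol barrier in electronic energy above the reactant at its lowest located minimum at ωB97M-V/def2-TZVP//B3LYP-D3(BJ)/def2-SVP in the gas phase. The series closes with a 28.3 kcal/mol barrier in electronic energy above the reactant at its lowest located minimum at ωB97X-D/def2-SVP//B3LYP-D3(BJ)/def2-SVP in the gas phase.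

What separates the two sides in energy at each of these levels? Starting again from the geometry's own level, the step has a -28.2 kcal/mol reaction energy in electronic energy between the separate, relaxed molecules of the two sides at B3LYP-D3(BJ)/def2-SVP in the gas phase. In the same order as before, the two sides show a -28.9 kcal/mol reaction energy in electronic energy between the separate, relaxed molecules of the two sides at B3LYP/6-31G(d)//B3LYP-D3(BJ)/def2-SVP in the gas phase. Then comes a -30.4 kcal/mol reaction energy in electronic energy between the separate, relaxed molecules of the two sides at B3LYP-D3(BJ)/def2-TZVP//B3LYP-D3(BJ)/def2-SVP in the gas phase. Next stands a -23.9 kcal/mol reaction energy in electronic energy between the separate, relaxed molecules of the two sides at ωB97M-V/def2-TZVP//B3LYP-D3(BJ)/def2-SVP in the gas phase. The series closes with a -24.0 kcal/mol reaction energy in electronic energy between the separate, relaxed molecules of the two sides at ωB97X-D/def2-SVP//B3LYP-D3(BJ)/def2-SVP in the gas phase.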